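A: On seeing the structures, the forecaster thought of a methyl group shifting from a charged nitrogen to the oxide oxygen next to it. Here is the reactant, `C[N+:6](C(O)O)([O-:1])[CH3:4]`, and here the product, `C[N:6](C(O)O)[O:1][CH3:4]`.

B: What is drawn, then? In the reactant N6 carries a formal positive charge and O1 a formal negative one, and C4 is a methyl carbon on N6. In the product both atoms are drawn neutral and the methyl carbon sits on O1.

A: Yes. C4-O1 forms and C4-N6 breaks. N6 and O1 are bonded to each other on both sides, so the reacting atoms make a ring of three.

B: How did the forecaster get from that ring to a geometry?

A: The forecaster reasoned that the migrating carbon would sit roughly equidistant from nitrogen and oxygen. It reasoned that these two atoms are close neighbours, so both partial bonds should be stretched to about the same length. The breaking bond was expected to be only slightly the longer of the two. The forecaster concluded that such a transition state should be called central.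

B: And the height?

A: The forecaster argued that a methyl group could not keep good overlap with both partners at once over so short an edge. It expected the bonding to be largely broken at the saddle point, and it expected a high barrier for that reason.

B: Then the calculation. Whose numbers are these?

A: That has to be said before any of them.

The energies are electronic energies at B3LYP-D3/TZVP in the gas phase, each side as the set optimised it: the energies and the saddle point come from the RGD1 data set, which assigned the saddle point to this reaction with a trained classifier and reports no path followed from it at a DFT level. Ours are the bond orders (Wiberg, IAO basis) and the IAO charges, at B3LYP-D3(BJ)/def2-SVP on the set's geometries.

B: Geometry before anything else. Where does the methyl carbon stand?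

A: The calculation gives lengths of 1.90 Å for C4-O1 and 1.80 Å for C4-N6 at the transition state. In bond orders it gives C4-O1 with a bond order of 0.41 and C4-N6 with a bond order of 0.51.

B: What share of each bond's change is that?

A: On each bond's share: C4-O1 stands at 37% of its change in bond order, and C4-N6 stands at 45% of its change in bond order. On average the two forming and breaking bonds stand at 41% of their change in bond order.

B: And the charges in the ring?

A: The calculation puts 0.02 e on N6, -0.15 e on C4 and -0.57 e on O1.

B: Now the energies.

A: The calculation gives a 72.2 kcal/mol barrier above the reactant. For the two sides it gives a reaction energy that comes to -2.7 kcal/mol. For the way back it gives a reverse barrier above the product that comes to 74.9 kcal/mol.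

B: Take the verdicts item by item. The position of the saddle point?

A: On the position: the blind forecast that the transition state would be central holds: the saddle point is central.

B: The forming bond?

A: On C4-O1: the blind forecast of 1.96 Å for C4-O1 at the transition state came out 0.06 Å too long, which counts as a hit.

B: The breaking bond?

A: On C4-N6: the forecast of 2.00 Å for C4-N6 came out 0.20 Å too long.

B: And the height?

A: On the barrier: the blind forecast of 52.0 kcal/mol for the barrier came out 20.2 kcal/mol too low.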